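In `C[CH2:4][CH2:6][CH2:1][C:3](=O)C=O>>[CH2:1]=[CH2:6].C[CH2:4][C:3](=O)C=O` the reactant is an unbranched chain of six carbons that ends in two adjacent carbonyl groups, an aldehyde group and the ketone carbon C3 next to it. Along the chain from C3 stand three methylene carbons, C1, C6 and C4, and C4 carries the terminal methyl group. The class of this step gathers steps that start from one molecule, drawn from two public data sets and recomputed at one level, in each of which, as here, a carbon-carbon bond forms, two carbon-carbon bonds break and a carbon-carbon single bond becomes a double bond. Of a structure only the changing bonds, and which of them have an atom in common, decide on membership; 10 non-hydrogen atoms is the largest member's size.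

C3 bears no hydrogen: its neighbours are the ketone oxygen, the aldehyde carbon and C1. C1 and C6 each bear two hydrogens and are each bonded to two chain carbons, and C4 bears two hydrogens and the methyl group. Two bonds break, C1-C3 and C6-C4, one forms, C4-C3, and C1-C6 rises to a double bond. At the saddle point the reacting atoms C1, C3, C4 and C6 form a ring of four atoms. The step turns one molecule into two. C1 and C6 make up ethene, `C=C`, in which each carbon bears two hydrogens. The other product, `C[CH2:4][C:3](=O)C=O`, holds the new C4-C3 bond, and its ketone carbon C3 now bears the ethyl group made up of C4 and the methyl carbon.

In this class one molecule passes through the saddle point; its barriers here are measured from the minimum at the reactant end of the path, at B3LYP-D3(BJ)/def2-SVP, gas phase, on that level's own geometries and harmonic frequencies. No vibration is ever at rest; what all of them keep at absolute zero is the zero-point energy, and its change enters the barrier. For this step the calculation gives 87.9 kcal/mol in electronic energy and 84.2 kcal/mol with zero-point energy: its correction is -3.7 kcal/mol. The class is counted over 406 steps: their median correction is -2.8 kcal/mol, and four in five of them fall between -3.8 kcal/mol and -2.0 kcal/mol; the step told here lies inside that range. An estimate for a further step of the class: its electronic barrier with 2.8 kcal/mol taken off, give or take 1.0 kcal/mol; at least four counted steps in five bear that out. Applied here the rule yields 85.1 kcal/mol, the calculation 84.2 kcal/mol; that leaves 0.9 kcal/mol, which is inside the margin.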